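In `C1CCC([C@@H:6]([C:2]#[CH:3])[O:4][CH:9]=[CH2:7])C1` the carbon C6 carries three groups beside its hydrogen: a cyclopentyl ring, the terminal alkyne C2-C3, and the oxygen O4. That oxygen in turn is bonded to the vinyl group made of C9 and C7, with C7 as the methylene end. The product `C1CCC([CH:6]=[C:2]=[CH:3][CH2:7][CH:9]=[O:4])C1` keeps the cyclopentyl ring on C6 and shows an allene running over C6, C2 and C3, a methylene C7 attached to C3, and an aldehyde at C9. Reading one drawing against the other, C7-C3 forms and O4-C6 breaks. C9-O4 rises to a double bond and C6-C2 rises to a double bond. C7-C9 drops to a single bond, and the triple bond C2-C3 becomes a double bond of the allene. The six reacting atoms can close a ring through these two contacts.

From the structures alone the forecaster pictured a cyclic shift with a single transition state and no intermediate. The forecaster reasoned that the barrier should be raised by a strong carbon-oxygen bond, by a carbonyl gain that would come only toward the end, and by an alkyne that would have to turn into an allene. The cyclopentyl group was expected to support partial positive character at C6, and the vinyl-oxygen fragment was expected to take up negative character, so the forecaster thought the cleavage of O4-C6 would run ahead of the closing of C7-C3. The forecaster judged the reaction to be close to thermoneutral, so the transition state should lie in the middle of the path.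

Two conventions apply to everything below: the level is B3LYP-D3(BJ)/def2-SVP in the gas phase and the energies are given in electronic energy, unless something else is named; a barrier is counted from the minimum at the reactant end of the path. In addition, the bond orders are of Wiberg's kind, in the IAO basis.

The path is followed here from the reactant end, with attention on the two contacts that close the ring. On the way to the saddle point, at 23% of the stretch of the path in which the bonds change the electronic energy at B3LYP-D3(BJ)/def2-SVP in the gas phase is 20.8 kcal/mol above the minimum at the reactant end of the path, with C7-C3 at 2.42 Å (bond order 0.13), O4-C6 at 1.59 Å (0.76). The next thing to locate is the top of the profile, where the transition state comes at 41% of the stretch of the path in which the bonds change. As to that location, the blind forecast that the transition state would be central does not hold: judged by how far the bond changes have come, the transition state is early.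

The height of the top comes out as a 25.3 kcal/mol barrier in electronic energy above the minimum at the reactant end of the path at B3LYP-D3(BJ)/def2-SVP in the gas phase. A single-point energy on the same geometries yields a 30.4 kcal/mol barrier in electronic energy above the minimum at the reactant end of the path at ωB97M-V/def2-TZVP//B3LYP-D3(BJ)/def2-SVP in the gas phase. For the height, the blind forecast of 30.0 kcal/mol for the barrier in electronic energy above the minimum at the reactant end of the path at B3LYP-D3(BJ)/def2-SVP in the gas phase lies 4.7 kcal/mol over the calculated value.

What remains to be shown is how the two contacts stand relative to each other in the course of the change. For the new carbon-carbon contact, C7-C3 is half changed at 53% of the stretch of the path in which the bonds change. For the carbon-oxygen contact, O4-C6 is half changed at 45% of that stretch. Concerning the sequence of the two, the blind forecast that O4-C6 would change before C7-C3 along the path has the numbers leaning in its favour: they put O4-C6 ahead, though not by enough on every measure for a firm call.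

Beyond the saddle point the place to inspect is the product end, where the allene and the aldehyde of the drawn product should be recognisable. There, at 96% of the stretch of the path in which the bonds change the electronic energy at B3LYP-D3(BJ)/def2-SVP in the gas phase is 6.1 kcal/mol below the minimum at the reactant end of the path, with C7-C3 at 1.56 Å (bond order 0.94), O4-C6 at 2.33 Å (0.05). At this level, the reaction thus runs further downhill than the nearly thermoneutral one that the forecaster expected. The blind forecast that the path would run in one stage holds: the path runs in one stage.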